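The exam question: when `CC(=O)C(=C=O)C1CCCC1` meets `C#CC`, which alkyne carbon bonds to which end of the other molecule, and what sets the two transition states apart?

Both paths start from the same pair of molecules and part only in the orientation of the alkyne. In `C[C:9](=[O:1])[C:6](C1CCCC1)=[C:3]=[O:5]`, C9 carries a methyl group and the acyl oxygen O1, C6 carries the cyclopentyl ring, and C3 is the ketene carbon, doubly bonded to C6 and to O5. In `C[C:8]#[CH:10]`, C8 is the substituted carbon with its methyl group and C10 is the terminal carbon with its hydrogen. On the substituted carbon at acyl oxygen path, O1-C8 forms and C3-C10 forms, which gives `C[c:8]1[cH:10][c:3](=[O:5])[c:6](C2CCCC2)[c:9](C)[o:1]1`. On the substituted carbon at ketene carbon path, O1-C10 forms and C3-C8 forms, which gives `C[c:9]1[o:1][cH:10][c:8](C)[c:3](=[O:5])[c:6]1C1CCCC1`. Either product holds a six-membered ring of one oxygen and five carbons. The two products differ in where the methyl group of the alkyne ends up: beside the ring oxygen in one, beside the ring carbonyl in the other. The remaining changes are common to both paths: O1-C9 drops to a single bond, C6-C3 drops to a single bond, C9-C6 gains double-bond character, and C8-C10 drops to a double bond.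

Three matters are open. Which orientation comes with the lower barrier? How far have the new bonds come at each transition state? Do the charges on the reacting atoms differ between the paths?

Bond orders are Wiberg bond orders in the IAO basis and charges are IAO charges, at B3LYP-D3(BJ)/def2-SVP. Begin with the two new bonds of each path. The optimised saddle point has O1-C8 at 2.34 Å and C3-C10 at 1.99 Å at the transition state of the substituted carbon at acyl oxygen path. Its rival has O1-C10 at 2.17 Å and C3-C8 at 2.07 Å at the transition state of the substituted carbon at ketene carbon path.

How high do these two saddle points lie? For the energies, the level is ωB97M-V/def2-TZVP//B3LYP-D3(BJ)/def2-SVP in the gas phase and the energies are given in electronic energy, unless something else is named; a barrier is counted from the separated molecules. In the calculation, going from the substituted carbon at acyl oxygen path to the substituted carbon at ketene carbon path raises the barrier in electronic energy above the separated molecules at ωB97M-V/def2-TZVP//B3LYP-D3(BJ)/def2-SVP in the gas phase by 4.1 kcal/mol, from 22.8 kcal/mol to 26.9 kcal/mol. The substituted carbon at acyl oxygen path is favoured over the substituted carbon at ketene carbon path, of the paths computed.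

What separates the two transition states? Their position along the path comes next: the transition state is early in both paths. Which of the two new bonds has come further where O1 meets C8 and C3 meets C10? C3-C10 is further along than O1-C8 at the transition state of the substituted carbon at acyl oxygen path.

Now the charges. O1 takes part in a new bond on both paths. Does its charge differ between them? The charge on O1 at the transition state of the substituted carbon at ketene carbon path, -0.44 e, is more positive than that at the transition state of the substituted carbon at acyl oxygen path, -0.47 e. C3 also takes part in a new bond on both paths, and the same question applies to it: the charge on C3 at the transition state of the substituted carbon at acyl oxygen path, 0.42 e, and that at the transition state of the substituted carbon at ketene carbon path, 0.42 e, are about the same. The two alkyne carbons swap their bonding partners across the fork. The computed structure has C8 with a charge of 0.14 e at the transition state of the substituted carbon at acyl oxygen path beside C10 with a charge of -0.25 e. The other orientation has C10 with a charge of -0.07 e at the transition state of the substituted carbon at ketene carbon path beside C8 with a charge of -0.06 e.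

What of the two products themselves? The reaction energy in electronic energy between the separate, relaxed molecules of the two sides at ωB97M-V/def2-TZVP//B3LYP-D3(BJ)/def2-SVP in the gas phase on the substituted carbon at ketene carbon path, -57.1 kcal/mol, is higher than that on the substituted carbon at acyl oxygen path, -59.0 kcal/mol. Last, for the same two saddle points, the barrier in electronic energy above the separated molecules at B3LYP-D3(BJ)/def2-SVP in the gas phase on the substituted carbon at acyl oxygen path, 16.3 kcal/mol, is lower than that on the substituted carbon at ketene carbon path, 20.1 kcal/mol.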